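Start with the groups at the reacting atoms in `[BH3-:7][NH3+:4].C/[N:9]=[CH:3]/c1cc(F)cc(F)c1>>[BH2:7][NH2:4].C[NH:9][CH2:3]c1cc(F)cc(F)c1`: in the imine, N9 carries a methyl group and is double-bonded to C3, while C3 carries one hydrogen and a phenyl ring. That ring has two fluorines, each meta to the ring carbon attached to C3, and the two ring carbons right next to that attachment point carry hydrogen. As drawn, from left to right, this step is a transfer of two hydrogens from an amine borane to an imine. The amine borane here is ammonia borane, `[BH3-:7][NH3+:4]`, drawn with a formal positive charge on N4 and a formal negative charge on B7. N4 bears three hydrogens, among them H4, and B7 bears three hydrogens, among them H7. H4 leaves N4 and passes to N9: H4-N4 breaks and H4-N9 forms. H7 leaves B7 and passes to C3: B7-H7 breaks and H7-C3 forms. C3-N9 drops to a single bond. One product is the amine `C[NH:9][CH2:3]c1cc(F)cc(F)c1`, where N9 bears the methyl group, the former H4 and C3, and C3 is a methylene carbon between N9 and the fluorinated ring. The other is aminoborane, `[BH2:7][NH2:4]`, drawn with no formal charges, with B7 and N4 each bearing two hydrogens. A reaction energy is the difference between the separate, relaxed molecules of the two sides; one set of geometries, optimised at B3LYP-D3(BJ)/def2-SVP, serves both levels; all energies are electronic energies in the gas phase. From M06-2X/def2-TZVP to ωB97M-V/def2-TZVP this step's reaction energy goes from -27.0 kcal/mol to -26.2 kcal/mol: a shift of +0.8 kcal/mol. Within the class, over 127 counted steps, the same change of level shifts the reaction energy by +1.2 kcal/mol in the median, by +0.8 kcal/mol to +1.6 kcal/mol in eight of ten; this step is among those counted and lies at the lower end of that span. Given a further step of the class, the class's rule gives that step's reaction energy at ωB97M-V/def2-TZVP as the one at M06-2X/def2-TZVP plus 1.2 kcal/mol; 0.4 kcal/mol is the margin (how far that span reaches from its median); such a margin covers the move from one level to the other and says nothing of the error left at the second. Applied to this step, the rule turns -27.0 kcal/mol into -25.8 kcal/mol (plus 1.2 kcal/mol); the value computed at ωB97M-V/def2-TZVP is -26.2 kcal/mol; the two values lie 0.4 kcal/mol apart, inside the margin.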